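Seeing the reactant `C[CH:5](C)[N:9]1C[CH2:6]1`, the forecaster thought at once of cost. The products `CC(C)=[N+]1[CH-]C1` and `[H][H]` stood beside it. The forecaster reasoned that the carbanion carbon of the product would sit uncomfortably in a three-membered ring beside a positively charged nitrogen, and that it would draw little stabilization from its neighbour, though this last point is probably mistaken, since an adjacent iminium nitrogen stabilizes a carbanion considerably. The forecaster judged the reactant to be an ordinary tertiary amine whose two carbon-hydrogen bonds should be hard to break in a single motion. The product was therefore expected to lie high above the reactant, and the barrier was expected to lie higher still. Since the step should cost so much energy, the forecaster inferred that the transition state would look like the product. The forecaster pictured the bond from the ring carbon to its hydrogen as strongly stretched, and it thought that the bond between the two hydrogen atoms would stand close to its final length. The transition state was accordingly expected to be late.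

The drawn structures fix what has to happen. H5 sits on the isopropyl carbon C5, H6 on the ring carbon C6, and both carbons are bonded to N9. C5-H5 breaks, C6-H6 breaks, and H5-H6 forms as the new bond of the departing hydrogen molecule. The three-membered ring is kept. The atoms C5, H5, H6, C6 and N9 close a ring of five at the transition state.

On geometry, the calculation starts from a C6-H6 distance of 1.10 Å at the reactant end of the path and a C5-H5 distance of 1.12 Å. At the saddle point it gives 0.90 Å for H5-H6 and 1.65 Å for C6-H6 and 2.04 Å for C5-H5 at the transition state, to be set against an H5-H6 distance of 0.77 Å at the product end of the path. The saddle point carries a single imaginary frequency of 642i cm-1. For the electronic side a convention is needed: by bond order is meant the Wiberg bond order in the IAO basis, by charge the IAO charge, at B3LYP-D3(BJ)/def2-SVP. The calculation then gives an H5-H6 bond order of 0.67 at the transition state and a C5-N9 bond order of 1.38. For the two bonds to hydrogen, the bond order of C6-H6 at the transition state, 0.30, is larger than that of C5-H5, 0.19. As a measure of overall progress, on average the three forming and breaking bonds stand at 73% of their change in bond order at the transition state. According to the calculation, the path runs in one stage.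

The energies need their convention as well: unless something else is named, an energy here is an electronic energy at ωB97M-V/def2-TZVP on geometries from B3LYP-D3(BJ)/def2-SVP in the gas phase, and a barrier is counted from the minimum at the reactant end of the path. The calculation gives a reaction energy of 75.9 kcal/mol in electronic energy between the minima at the two ends of the path at ωB97M-V/def2-TZVP//B3LYP-D3(BJ)/def2-SVP in the gas phase. The climb to the saddle point comes out as an 87.0 kcal/mol barrier in electronic energy above the minimum at the reactant end of the path at ωB97M-V/def2-TZVP//B3LYP-D3(BJ)/def2-SVP in the gas phase.

The guesses can now be taken one by one. On the energy, the blind forecast of 92.0 kcal/mol for the barrier in electronic energy above the minimum at the reactant end of the path at ωB97M-V/def2-TZVP//B3LYP-D3(BJ)/def2-SVP in the gas phase came out 5.0 kcal/mol too high. On the new bond, the blind forecast of 0.92 Å for H5-H6 at the transition state came out 0.02 Å too long, which counts as a hit. On the ring carbon's bond to hydrogen, the forecast of 1.55 Å for C6-H6 came out 0.10 Å too short, which counts as a hit. On the place of the saddle point along the path, the blind forecast that the transition state would be late holds: the transition state is late.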